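`COc1ccc([C:9]2=[C:4](C)[CH2:7][C:5](=[O:2])[CH2:1]2)cc1`

How far have the bonds of the step below come at its saddle point, and where does that place the step among the other steps of its class?

In the reactant, C9 carries a para-methoxyphenyl group and C4 carries a methyl group, and these two carbons share the ring's carbon-carbon double bond. C7 and C1 are methylene carbons, one on each side of the carbonyl carbon C5. C7 stands next to C4, which bears the methyl group, and C1 stands next to C9, which bears the aryl group. C5 carries the carbonyl oxygen O2 and has only C7 and C1 as carbon neighbours. The two methylene carbons therefore differ in what sits one atom further round the ring: a methyl-bearing carbon on one side, an aryl-bearing carbon on the other. The molecule as a whole is a cyclic ketone with a five-membered ring, and that ring holds one carbon-carbon double bond.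

The reaction as drawn is `COc1ccc([C:9]2=[C:4](C)[CH2:7][C:5](=[O:2])[CH2:1]2)cc1>>COc1ccc([C:9]([C:4](C)=[CH2:7])=[CH2:1])cc1.[C-:5]#[O+:2]`.

The step drawn here, read from left to right, is a cheletropic loss of carbon monoxide from a cyclic ketone to a diene.

Two bonds break, C7-C5 and C1-C5, and both of them end at the carbonyl carbon. With these two bonds gone, the ring is open and C5 leaves with O2 as carbon monoxide. C5-O2 is drawn as a double bond in the ketone and as a triple bond in carbon monoxide. The other three bond changes lie in the carbon chain that stays behind. C7-C4 rises to a double bond. C9-C1 rises to a double bond. C4-C9 drops to a single bond. No new bond appears between atoms that were unbonded in the reactant. C1, C9, C4 and C7 stay joined in that order and make up the backbone of the diene. The benzene ring and its methoxy group stand outside the list of changing bonds, and so does the methyl group. In the diene, the aryl group sits on C9 and the methyl group on C4, the two inner carbons, while C1 and C7 are the two methylene ends.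

At B3LYP-D3(BJ)/def2-SVP in the gas phase: electronic energies, counted from the minimum at the reactant end of the path; a bond's progress is the share made of its change in Wiberg bond order between the path's two ends.

56.5 kcal/mol is the barrier, +30.6 kcal/mol the reaction energy.

The saddle point in numbers: C7-C5 2.15 Å (bond order 0.39) and C1-C5 2.07 Å (bond order 0.43).

58%: so far, on the mean, the two breaking bonds have come at the saddle point; over 333 steps of the class, computed alike, the median is 58%, and the middle eight tenths run from 56% to 60%: this step lies inside that span.

These steps split at their median reaction energy, +28.4 kcal/mol: the less uphill half has its saddle points at a median of 57%, the other half at 58%: within a point of each other: in this class the two halves do not part; this step is of the more uphill half.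

Its class beside two others computed alike, in the order of their median reaction energies; each gives that median and the median of how far the bonds have come at the saddle points: 1,461 steps of the kind a 1,3-dipolar cycloaddition of a nitrile oxide to an alkene: -34.6 kcal/mol, 26%; 342 steps of the kind a [2+2] cycloaddition of a ketene with a carbonyl compound to a beta-lactone: -30.7 kcal/mol, 34%; this step's own class, 333 steps: +28.4 kcal/mol, 58%.

On a next step of this step's class allow for 2 points to either side of the class's median: eight of ten or more of its steps lie within that. On the same geometries the more reliable ωB97M-V/def2-TZVP gives this step a reaction energy of +25.5 kcal/mol. At ωB97M-V/def2-TZVP the median reaction energy for this step's class would be about +24 kcal/mol in place of +28.4 kcal/mol. At ωB97M-V/def2-TZVP the median reaction energy for the 1,3-dipolar cycloaddition of a nitrile oxide to an alkene would be about -45 kcal/mol in place of -34.6 kcal/mol.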